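How high is the barrier in this reaction, and what changes along the way?

Start with the drawing: `C/[N:4]=[C:2](C)/[CH:9]=[C:3](/C)[O:8][C:6](=O)C1CC1>>C[N:4](/[C:2](C)=[CH:9]\[C:3](C)=[O:8])[C:6](=O)C1CC1`. On the left, N4 carries a methyl group and stands in a double bond to C2. C2 carries a methyl group of its own and is joined by a single bond to C9, the one carbon of the chain that bears a hydrogen. C9 stands in a double bond to C3, and C3 carries the third methyl group and O8. O8 is the ester oxygen: it is bonded to C6, and C6 carries a carbonyl oxygen and a cyclopropyl group, a three-membered ring that no labelled bond touches.

Now read the right side. C6 still has its carbonyl oxygen and its cyclopropyl group, but its partner is N4. N4 has three single bonds: to its methyl group, to C2 and to C6. That nitrogen is an amide nitrogen. The double bond of the chain stands between C2 and C9, and O8 is a ketone oxygen on C3. The acyl group has passed from oxygen to nitrogen. One bond forms, one bond breaks, and the double bonds of the chain change places. Walk the chain from N4 and you meet C2, C9, C3 and O8, then C6: the acyl carbon passes between the two ends of this chain. The whole change is one step, with one saddle point between the two minima, and the question is how high that saddle point stands.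

No structure was relaxed in a solvent: each number there rests on single points at the gas-phase geometries and is set against the gas phase; energies are electronic, at B3LYP-D3(BJ)/def2-SVP, the barrier counted from the minimum at the reactant end of the path; 0.5 kcal/mol or less counts as about the same.

For the passage of C6 from O8 to N4, the calculation gives a barrier of 5.8 kcal/mol in the gas phase.

Acetonitrile lowers the barrier by 1.9 kcal/mol in the conductor-like model and lowers it by 1.5 kcal/mol in SMD.

Toluene lowers the barrier by 1.0 kcal/mol in the conductor-like model and lowers it by 0.8 kcal/mol in SMD.

Acetonitrile leaves the barrier 0.9 kcal/mol below where toluene leaves it, both in the conductor-like model.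

Charges are IAO charges.

The labelled atoms are N4, C2, C9, C3 and O8 of the chain and the acyl carbon C6, and at them N4-C6 forms, O8-C6 breaks, C2-C9 rises to a double bond, C3-O8 rises to a double bond, N4-C2 drops to a single bond and C9-C3 drops to a single bond.

At the transition state the labelled atoms bear about as much charge, signs aside, as at the reactant end of the path.

In every 100 steps computed alike whose labelled atoms bear about as much charge, signs aside, at the transition state, acetonitrile in the conductor-like model lowers the barrier in 54, raises it in 13 and leaves it about the same in 33: this step belongs to the 54 with the lower barrier; in SMD acetonitrile lowers this step's barrier.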